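Question: for the fragmentation `C[CH:4](C)[CH2:1][C:6](=O)NN>>C[C:4](C)=[CH2:1].NN[CH:6]=O`, what did a forecast from the structures alone give for the barrier, for the two distances to the migrating hydrogen and for the position of the transition state, and what does the calculation give?

The forecaster could see the drawn structures, the list of bonds that change, the method and the medium. It saw no energy, no distance and no bond order. The reactant is `C[CH:4](C)[CH2:1][C:6](=O)NN`, and the products are `C[C:4](C)=[CH2:1]` and `NN[CH:6]=O`. Reading the labels: C4 bears two methyl groups and H4, C1 is the methylene carbon next to it, and C6 is the carbonyl carbon that also bears the chain of two nitrogens. Between reactant and products C4-H4 breaks, C1-C6 breaks, and C6-H4 forms. C4-C1 rises to a double bond. The atoms C4, C1, C6 and H4 make a ring of four atoms at the transition state.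

The forecaster reasoned that a hydrogen shift within a ring of four would be geometrically awkward. It pictured the hydrogen between two carbons that the dissolving C1-C6 bond would still keep close, and it thought that the overlap for such an exchange would be poor. The forecaster concluded that this alone should put the barrier above what pericyclic reactions usually need. The substituents were expected to help only slightly: the forecaster thought that the methyl groups on C4 would stabilise the developing double bond, and it thought that a tertiary hydrogen would be given up more readily than a primary one. The forecaster judged the carbonyl carbon an acceptable receiver for a hydrogen with hydride-like character. The forecaster argued that trading a carbon-carbon single bond for a pi bond should cost energy. It inferred that the transition state should therefore be late. It expected H4 to stand somewhat beyond the middle of its transfer, with stretched distances to both C4 and C6.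

Now the geometry of the saddle point. The calculation gives 1.24 Å for C6-H4 and 1.68 Å for C4-H4 and 1.71 Å for C1-C6 at the transition state. On the two distances to the hydrogen: C4-H4 at the transition state, 1.68 Å, is longer than C6-H4, 1.24 Å.

For how far each bond has changed a convention is needed: charges are IAO charges and bond orders are Wiberg bond orders in the IAO basis, at B3LYP-D3(BJ)/def2-SVP on the data set's geometries. The calculation then gives a C6-H4 bond order of 0.61 at the transition state, a C4-H4 bond order of 0.23 and a C1-C6 bond order of 0.70. The bond between C4 and C1 shows a C4-C1 bond order of 1.12. In shares of the change: C6-H4 has made 69% of its change in bond order, and C4-H4 has made 76% of its change in bond order. On the bond between the two carbons: C1-C6 has made 27% of its change in bond order. Over the three bonds, the three forming and breaking bonds have made 57% of their change in bond order on average.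

The energies need their convention as well: barriers are counted from the reactant as the data set optimised it on its own; unless something else is named they are given in electronic energy, in the gas phase, at B3LYP-D3/TZVP. The RGD1 data set reports no path followed from this saddle point at a DFT level; it assigned the saddle point to this reaction with a trained classifier; the energies, at B3LYP-D3/TZVP, are the set's own, and the bond orders and charges are ours, at B3LYP-D3(BJ)/def2-SVP on the set's geometries. The calculation gives a 93.4 kcal/mol barrier in electronic energy at B3LYP-D3/TZVP in the gas phase (above the reactant as the data set optimised it on its own). The balance of the two sides is a reaction energy in electronic energy at B3LYP-D3/TZVP in the gas phase (between the molecules of the two sides, each as the data set optimised it on its own) that comes to 24.8 kcal/mol. For the back reaction the calculation gives a reverse barrier in electronic energy at B3LYP-D3/TZVP in the gas phase (above the separate products, each as the data set optimised it on its own) that comes to 68.6 kcal/mol.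

The verdicts follow item by item. On the barrier: the blind forecast of 75.0 kcal/mol for the barrier in electronic energy at B3LYP-D3/TZVP in the gas phase (above the reactant as the data set optimised it on its own) lies 18.4 kcal/mol under the calculated value. On the distance from C6 to the hydrogen: the blind forecast of 1.42 Å for C6-H4 at the transition state is 0.18 Å longer than the calculated value. On the distance from C4 to the hydrogen: the forecast of 1.38 Å for C4-H4 is 0.30 Å shorter than the calculated value. On the position of the transition state: the blind forecast that the transition state would be late does not hold: this is a central transition state.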